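The bonds to make and break stand in the drawing `C[C:2](C)=[C:8]=O.C[Si](C)(C)[C:3]#[CH:1]>>C[Si](C)(C)[C:3]1=[CH:1][C:2](C)(C)[C:8]1=O`: C2-C1 and C8-C3 form, C2-C8 drops to a single bond, and C3-C1 drops from a triple to a double bond. As drawn, from left to right, this step is a [2+2] cycloaddition of a ketene with an alkyne to a cyclobutenone. The left side holds two molecules. The ketene is dimethylketene, a cumulated chain in which C2 is doubly bonded to C8, and C8 is doubly bonded to its oxygen. Its two methyl groups stand on C2. The alkyne is trimethylsilylacetylene, with its triple bond between C1 and C3: C1 is the terminal carbon and carries a hydrogen, and C3 carries the trimethylsilyl group through silicon. The right side holds one molecule, with a four-membered ring. The new bond C2-C1 joins the carbon bearing the two methyl groups to the carbon bearing the hydrogen. The new bond C8-C3 joins the carbonyl carbon to the carbon bearing the silyl group. On the product side, C2 has four carbon neighbours, and C8 is a ketone carbon between C2 and C3. The ring's carbon-carbon double bond places the silyl group on the ring atom next to the carbonyl carbon. The class is one in which two molecules become one; energies, geometries and harmonic frequencies alike come from B3LYP-D3(BJ)/def2-SVP, gas phase; for both reaction energies the reactant side's energy is taken off the product side's: a difference between the separate, relaxed molecules of the two sides; free energies are for ideal gases at 298.15 K, each species at 1 atm. A correction of +15.2 kcal/mol leads from this step's reaction energy of -39.8 kcal/mol in electronic energy to -24.6 kcal/mol in free energy. +12.5 kcal/mol is the entropy term by itself: two freely moving molecules have become one, which trades translation and rotation for vibration; the rest of the correction, +2.7 kcal/mol, is zero-point energy and thermal enthalpy. Class aside, over 22,021 computed steps in which two molecules become one, none larger than 28 non-hydrogen atoms, the corrections centre on a median of +18.1 kcal/mol, with four in five between +16.1 kcal/mol and +19.7 kcal/mol; without a class to go by, the estimate is the electronic reaction energy plus 18.1 kcal/mol, give or take 2.0 kcal/mol. That margin comes from the classes counted, most of them cycloadditions, and does not hold for every class: many steps that join two molecules add only about 15 kcal/mol. +15.9 kcal/mol is the median correction of 76 counted steps of this one class; four in five of them lie from +15.0 kcal/mol to +17.3 kcal/mol; the step told here stands inside that range. The class's rule gives a further step's reaction energy in free energy as its electronic reaction energy plus 15.9 kcal/mol, give or take 1.4 kcal/mol, as far as that range reaches from the median; it is the correction's spread that the margin measures: how accurate the reaction energy is at this level is another matter. On this step the coarser rule gives -21.7 kcal/mol against -24.6 kcal/mol computed: 2.9 kcal/mol apart, outside the coarser rule's margin of 2.0 kcal/mol. The class's rule, worked likewise: -39.8 kcal/mol plus 15.9 kcal/mol gives -23.9 kcal/mol, 0.7 kcal/mol from the computed -24.6 kcal/mol, inside the class's margin of 1.4 kcal/mol; here the class's rule comes nearer.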